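The chloro member: `C[C@@H:3]1[CH:5]=[C:6](Cl)[CH2:1][C:8]1=[O:9]>>C/[CH:3]=[CH:5]/[C:6](Cl)=[CH2:1].[C-:8]#[O+:9]`. The formyl member: `C[C@H:3]1[CH:5]=[C:6](C=O)[CH2:1][C:8]1=[O:9]>>C/[CH:3]=[CH:5]/[C:6](C=O)=[CH2:1].[C-:8]#[O+:9]`.

The two reactions shown share their class: either one, taken from left to right as drawn, is a cheletropic loss of carbon monoxide from a cyclic ketone to a diene.

Same in both members: the left-hand side is one molecule, a five-membered ring of C3, C5, C6, C1 and C8, with C8 as the ketone carbon bearing O9 and a methyl group on C3. The right-hand side is two molecules: an open-chain diene, and carbon monoxide made of C8 and O9. Gone on the right are C3-C8 and C1-C8, so C8 loses both its ring bonds. C3-C5 rises to a double bond, C6-C1 rises to a double bond, and C5-C6 drops to a single bond. C8-O9, double on the left, is drawn triple on the right. The one changed group stands on C6: chlorine in the chloro member, a formyl group in the formyl member. On the left, C6 is itself an atom whose bonds change, and it is bonded to C1, which holds one of the breaking bonds. On the right, the group is on C6 as an inner diene carbon, next to the methylene end C1.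

The same structures, those optimised at B3LYP-D3(BJ)/def2-SVP, are used at both levels; neither the kind of energy nor the medium changes: each number is an electronic reaction energy in the gas phase; both reaction energies are defined alike: the difference between the separate, relaxed molecules of the two sides, with the left-hand side subtracted; two reaction energies within 1.0 kcal/mol of each other are too close to call; otherwise the more negative one is named as the lower.

For the reaction energy at B3LYP/def2-SVP the calculation returns 22.4 kcal/mol for the chloro member and 24.6 kcal/mol for the formyl member: the chloro member is lower in reaction energy by 2.2 kcal/mol.

At B3LYP-D3(BJ)/def2-SVP the chloro member shows a reaction energy of 26.3 kcal/mol, the formyl member one of 28.5 kcal/mol; the two differ by 2.2 kcal/mol, with the chloro member the lower.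

On paper, the formyl member's reaction forwards and the chloro member's backwards add up to an exchange, whose energy is the formyl member's reaction energy less the chloro member's.

The chloro member's reaction energy shifts by +3.9 kcal/mol between B3LYP/def2-SVP and B3LYP-D3(BJ)/def2-SVP; the formyl member's shifts by +3.9 kcal/mol: the difference stays at +2.2 kcal/mol, the same to the tenth.

Within the class (320 counted pairs from 264 reactions), a pair's difference changes by a median of 0.2 kcal/mol, against 3.9 kcal/mol for a reaction energy alone, both as sizes; in eight pairs out of ten the change is 0.4 kcal/mol or less; ranking is possible at B3LYP/def2-SVP for 192 pairs: at B3LYP-D3(BJ)/def2-SVP the ranking comes out the same in 178, opposite in none, too close to call in 14; that count includes this pair.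

Looking ahead to the next pair of this class, no correction is applied: the difference at B3LYP/def2-SVP is taken over at B3LYP-D3(BJ)/def2-SVP, and eight times out of ten that misses by 0.4 kcal/mol or less; in 178 of the 192 ranked pairs the lower member stays the same; for a single reaction energy the median shift is 3.9 kcal/mol, two times the difference's 0.2 kcal/mol or more; the accuracy of either level is not what these counts test.

In this pair the difference is the same to the tenth at both settings, within the rule's 0.4 kcal/mol; the ranking is the same both times: the chloro member lies lower at B3LYP/def2-SVP and at B3LYP-D3(BJ)/def2-SVP.

How often such an estimate holds was counted on some computed cases of the class; for further cases it may hold less often.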